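The forecaster could see the two drawn structures, the list of bonds that change, and the method that was to be used. It could see no energy, no distance and no geometry from the calculation itself.

The structures are quickly read. The starting material `O=[C:3]=[N:2][CH:9](O)[NH2:5]` carries an isocyanate group on N2, and N2 sits on C9, a carbon that also bears a hydroxyl group, a hydrogen and the amino nitrogen N5. In the product `O=[C:3](/[N:2]=[CH:9]/O)[NH2:5]` the amino group has moved over to the carbonyl carbon. N5-C3 forms. C9-N5 breaks. As drawn, N2-C3 drops to a single bond and C9-N2 rises to a double bond. The atoms C3, N2, C9 and N5 close a ring of four atoms on the way across.

From that alone the forecaster reasoned toward a barrier. It thought that the isocyanate carbon would be a willing target for the lone pair on the amino nitrogen, and that this should make the shift cheaper than a move onto an ordinary carbon. The forecaster argued that the hydroxyl group on C9 would help the amino group to leave. Against this, the forecaster held that a four-membered arrangement should give poor overlap, and that cutting a carbon-nitrogen single bond should be costly in itself. Weighing both sides, it guessed its barrier.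

On the distances, the forecaster expected both partial bonds to be stretched. It reasoned that the attack on C3 would run in front of the cleavage at C9, so the new bond should be the tighter of the two. On the look of the transition state, the forecaster judged that the energy released would be offset by the awkward small ring, so that the geometry should lie midway between the two ends.

Now the calculation. The path has a single stage. At the saddle point the calculation gives lengths of 1.57 Å for N5-C3 and 1.87 Å for C9-N5 at the transition state. For reference, the calculation puts C9-N5 at 1.44 Å at the reactant end of the path, and it puts N5-C3 at 1.36 Å at the product end of the path.

How far has each bond got? A word on definitions is needed here: charges are IAO charges and bond orders are Wiberg bond orders in the IAO basis, at B3LYP-D3(BJ)/def2-SVP. By that count, N5-C3 has made 64% of its change in bond order at the transition state, and C9-N5 has made 52% of its change in bond order. The calculation also finds that on average the two forming and breaking bonds stand at 58% of their change in bond order.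

For the energies, energies are given in electronic energy at ωB97M-V/def2-TZVP//B3LYP-D3(BJ)/def2-SVP in the gas phase, unless something else is named, and a barrier is counted from the minimum at the reactant end of the path. The calculation gives a 33.9 kcal/mol barrier in electronic energy above the minimum at the reactant end of the path at ωB97M-V/def2-TZVP//B3LYP-D3(BJ)/def2-SVP in the gas phase. For the whole step the calculation gives a reaction energy of -12.3 kcal/mol in electronic energy between the minima at the two ends of the path at ωB97M-V/def2-TZVP//B3LYP-D3(BJ)/def2-SVP in the gas phase.

That leaves the verdicts, item by item. On the height of the climb, the blind forecast of 33.0 kcal/mol for the barrier in electronic energy above the minimum at the reactant end of the path at ωB97M-V/def2-TZVP//B3LYP-D3(BJ)/def2-SVP in the gas phase came out 0.9 kcal/mol too low, which counts as a hit. On the new bond, the blind forecast of 1.80 Å for N5-C3 at the transition state came out 0.23 Å too long. On the old bond, the forecast of 1.95 Å for C9-N5 came out 0.08 Å too long, which counts as a hit. On the place of the saddle point along the path, the blind forecast that the transition state would be central holds: the transition state is central.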